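The question is how high the barrier of the step below stands, and how far that number differs from level to level on one set of optimised structures.

On the left of `N#Cc1ccc([C:3]#[N+:8][CH2-:6])cc1.C[N:5]=[CH2:2]>>C[N:5]1[CH2:6][N:8]=[C:3](c2ccc(C#N)cc2)[CH2:2]1`, C3 carries a benzene ring, and that ring bears a cyano group para to C3. C3 is triple-bonded to the positively charged N8, whose other neighbour is C6, a methylene end with a formal negative charge. In the second molecule, C2 is a methylene end double-bonded to N5, and N5 carries a methyl group. As drawn, from left to right, this step is a 1,3-dipolar cycloaddition of a nitrile ylide to an imine. Two bonds form, C3-C2 and C6-N5. The double bond C2-N5 drops to a single bond, and the triple bond C3-N8 drops to a double bond. The product holds a five-membered ring, and the cyano group stands on the benzene ring outside it.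

Now the energies. Here the level is B3LYP-D3(BJ)/def2-SVP in the gas phase, energies are told in electronic energy and a barrier is measured from the separated molecules, save where something else is named. The saddle point and the minima on both sides were optimised at B3LYP-D3(BJ)/def2-SVP, and each further level is a single point on those geometries.

How high is the saddle point at the geometry's own level? The calculation puts the step at a barrier of 2.8 kcal/mol at B3LYP-D3(BJ)/def2-SVP in the gas phase, in electronic energy, above the separated molecules. What separates the two sides? The step has a reaction energy of -65.3 kcal/mol at B3LYP-D3(BJ)/def2-SVP in the gas phase, in electronic energy, between the separate, relaxed molecules of the two sides.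

What does B3LYP/def2-SVP give for the same step? It returns a barrier of 9.0 kcal/mol at B3LYP/def2-SVP//B3LYP-D3(BJ)/def2-SVP in the gas phase, in electronic energy, above the separated molecules. For the two sides it returns a reaction energy of -59.1 kcal/mol at B3LYP/def2-SVP//B3LYP-D3(BJ)/def2-SVP in the gas phase, in electronic energy, between the separate, relaxed molecules of the two sides. How large is the shift? From B3LYP-D3(BJ)/def2-SVP to B3LYP/def2-SVP//B3LYP-D3(BJ)/def2-SVP the barrier, counted from the separated molecules, rises by 6.2 kcal/mol; both barriers are in electronic energy in the gas phase.

The remaining level is B3LYP/6-31G(d). Here the step has a barrier of 7.7 kcal/mol at B3LYP/6-31G(d)//B3LYP-D3(BJ)/def2-SVP in the gas phase, in electronic energy, above the separated molecules. The two sides stand apart by a reaction energy of -60.4 kcal/mol at B3LYP/6-31G(d)//B3LYP-D3(BJ)/def2-SVP in the gas phase, in electronic energy, between the separate, relaxed molecules of the two sides. And the shift for this pair of levels? From B3LYP-D3(BJ)/def2-SVP to B3LYP/6-31G(d)//B3LYP-D3(BJ)/def2-SVP the barrier, counted from the separated molecules, rises by 4.9 kcal/mol; both barriers are in electronic energy in the gas phase.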